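How high is the barrier when you drive one aromatic ring past its neighbour? Leave the numbers aside for a moment and turn to the drawings. The step, each time, is a rotation around the bond linking two aromatic rings, by way of the flat form. You will meet three molecules here, each with its axis between two rings and a further ring system hanging from an ether link. Both energies and geometries stem from a neural network potential named OrbMol v2.

Begin with case A, `c1cc(c(C#N)cc1S(=O)(Nc1ncns1)=O)[O:4][c:6]1ccc[c:5](F)[c:8]1-[c:7]1[n:1](nc[cH:3]1)[CH3:2]`. Its axis, C7-C8, joins a pyrazole ring to a benzene ring. What sits beside that bond? Next to the axis of case A, C5 bears a fluorine, C6 bears an ether oxygen, N1 bears a methyl group and C3 bears a hydrogen. Beyond O4 lies a second benzene ring, which carries a nitrile group and a sulfonamide ending in a thiadiazole ring. Now follow the turn with your finger. In the flat form of case A N1 lines up with C6, and C3 with C5. The twist about C7-C8 of case A is about 65° in the first minimum, 2° in the transition structure and about 65° in the second minimum.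

Now take case B, `c1cc[c:15](F)[c:12](-[n:11]2[c:13](cc([n:10]2)C2CC2)[O:14]c2ccc(S(Nc3nccs3)(=O)=O)cc2C#N)[cH:9]1`. Here the axis, N11-C12, runs from a ring nitrogen of a pyrazole to a benzene ring, and the pyrazole also carries a cyclopropyl group. Of the four atoms beside the axis of case B, N10 is bare, C13 bears an ether oxygen, C9 bears a hydrogen and C15 bears a fluorine. O14 leads on to a benzene ring with a nitrile group and a sulfonamide, and this sulfonamide ends in a thiazole ring. Which atoms meet on the way through? Going through the plane brings C13 of case B past C9 and N10 past C15. In the first minimum the twist of one ring against the other of case B is about 70°, at the transition state 1°, in the second minimum about 55°.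

Last comes case C, `[O:18](CC)[c:19]1[c:20](-[c:24]2[c:23](cc(c[cH:17]2)Oc2nccc3c2cco3)C)[c:22](C)ncn1`. Its axis, C20-C24, joins a pyrimidine ring to a benzene ring. Around C20-C24 of case C, C22 bears a methyl group, C19 bears an ether oxygen, C17 bears a hydrogen and C23 bears a methyl group. O18 carries an ethyl group, and the benzene ring holds, at its outer edge, an oxygen link to a fused furan and pyridine system. Which pairs pass each other here? Going through the plane brings C19 of case C past C17 and C22 past C23. The twist of one ring against the other of case C goes from about 75° in the first minimum to 13° at the transition state and to about 75° in the second minimum.

You have seen all three, and now you can ask: how do the barriers rank? Gas-phase electronic energy is meant, counted from the starting minimum. You pay a climb of 12.6 kcal/mol to the saddle point for case A. The next drawing asks a climb of 6.6 kcal/mol to the saddle point for case B. The last one demands a climb of 31.8 kcal/mol to the saddle point for case C. One starting conformer of each molecule was followed. Now set those figures in a row. From the lowest barrier to the highest the order is case B, case A, case C. Look next at the saddle points themselves, where one contact in each molecule deserves your eye. Where N1 of case A passes C6, H2···O4 closes to 2.31 Å at the saddle. On the edge where C13 of case B faces C9, the closest contact at the transition state is O14···H9 at 2.11 Å. On the edge where C19 of case C faces C17, the closest contact at the saddle point is O18···H17 at 2.08 Å. These molecules differ in more than the groups next to the axis.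

What about the two ends of each path? End minus start of case A is 0.1 kcal/mol, too little to call one the lower. The end of case B lies 1.4 kcal/mol above the start. The end minus the start of case C is 0.1 kcal/mol, too little to call one the lower. The potential stands in for ωB97M-V in def2-TZVPD. One last word on the paths themselves. Each molecule has a single computed saddle point here, and others may exist.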